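Read what stands on the reacting atoms in `CC(=O)[CH:2]=[N+:5]=[N-:4].CCC(=O)[C:7](C)=[CH2:6]>>CCC(=O)[C@:7]1(C)[N:4]=[N:5][C@H:2](C(C)=O)[CH2:6]1`. C2 carries one hydrogen and an acetyl group, and it is bonded to N5, the central nitrogen of the diazo unit, with N4 at the terminal position. In the other reactant, C7 carries a methyl group and a propanoyl group, while C6 is a methylene end. Each reactant has a carbonyl carbon bonded directly to a reacting carbon, C2 on one side and C7 on the other. Two bonds form, C2-C6 and N4-C7. C2-N5 drops to a single bond, and C6-C7 drops to a single bond. The product holds a five-membered ring of C2, N5, N4, C7 and C6.

The step drawn here, read from left to right, is a 1,3-dipolar cycloaddition of a diazo compound to an alkene.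

What has to be known now? How high is this step, which energy is meant, and from which zero is it counted? Can one figure stand for the barrier at all?

Fix the terms first: the setting, unless another is named: electronic energy, ωB97M-V/def2-TZVP//B3LYP-D3(BJ)/def2-SVP, the gas phase, with a barrier measured from the separated molecules. The saddle point then stands at a 13.0 kcal/mol barrier in electronic energy above the separated molecules at ωB97M-V/def2-TZVP//B3LYP-D3(BJ)/def2-SVP in the gas phase.

A sceptic asks what that figure leaves out. Does zero-point vibration matter? With it included, the calculation has a 14.4 kcal/mol barrier in electronic energy with zero-point energy above the separated molecules at ωB97M-V/def2-TZVP//B3LYP-D3(BJ)/def2-SVP in the gas phase. The correction can be checked on its own: at B3LYP-D3(BJ)/def2-SVP in the gas phase, electronic energy with zero-point energy in place of electronic energy raises the barrier, counted from the separated molecules, by 1.4 kcal/mol.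

The enthalpy of activation is the heat content of the saddle point minus that of the separated molecules, with zero-point and thermal energy included. What does it come to here? This step has a 13.7 kcal/mol barrier in enthalpy above the separated molecules at ωB97M-V/def2-TZVP//B3LYP-D3(BJ)/def2-SVP in the gas phase. The comparison with the bare energy runs as follows: at B3LYP-D3(BJ)/def2-SVP in the gas phase, enthalpy in place of electronic energy moves the barrier, counted from the separated molecules, by 0.7 kcal/mol: the two values count as about the same.

Free energy is the next question. The harmonic treatment yields a 28.0 kcal/mol barrier in free energy (harmonic, 1 atm) above the separated molecules at ωB97M-V/def2-TZVP//B3LYP-D3(BJ)/def2-SVP in the gas phase. Its shift can be stated separately: at B3LYP-D3(BJ)/def2-SVP in the gas phase, free energy (harmonic, 1 atm) in place of electronic energy raises the barrier, counted from the separated molecules, by 15.0 kcal/mol.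

Does the handling of the low modes matter? Treated after Grimme, they yield a 28.4 kcal/mol barrier in free energy (low modes after Grimme, 1 atm) above the separated molecules at ωB97M-V/def2-TZVP//B3LYP-D3(BJ)/def2-SVP in the gas phase. And what of the standard state, which a careful reader must always ask for? The harmonic treatment, taken to the other state, yields a 26.1 kcal/mol barrier in free energy (harmonic, 1 M) above the separated molecules at ωB97M-V/def2-TZVP//B3LYP-D3(BJ)/def2-SVP in the gas phase. The Grimme treatment at that state yields a 26.5 kcal/mol barrier in free energy (low modes after Grimme, 1 M) above the separated molecules at ωB97M-V/def2-TZVP//B3LYP-D3(BJ)/def2-SVP in the gas phase. Its shift reads likewise: at B3LYP-D3(BJ)/def2-SVP in the gas phase, free energy (low modes after Grimme, 1 M) in place of electronic energy raises the barrier, counted from the separated molecules, by 13.5 kcal/mol.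

One question remains: where does the step lead? The step has a reaction energy that comes to -26.0 kcal/mol in electronic energy between the minima at the two ends of the path at ωB97M-V/def2-TZVP//B3LYP-D3(BJ)/def2-SVP in the gas phase. The step also has a reaction energy that comes to -17.4 kcal/mol in electronic energy between the minima at the two ends of the path at B3LYP-D3(BJ)/def2-SVP in the gas phase.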